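Bonds to make and break in `C[B:5](C)[C@H:8]1[CH:1]=[CH:3][CH:7]=[C:9]1C1CC1>>C[B:5](C)[C@@:9]1(C2CC2)[CH:8]=[CH:1][CH:3]=[CH:7]1`: B5-C9 forms, B5-C8 breaks. B5 carries two methyl groups on both sides of the arrow, and C9 carries the cyclopropyl group throughout. The ring has five carbons. C8-C1 rises to a double bond and C7-C3 rises to a double bond, while C9-C7 drops to a single bond and C3-C1 drops to a single bond.

As drawn, from left to right, this step is a [1,5]-sigmatropic shift of a boryl group around a cyclopentadiene ring.

So how high is the climb, and which of several correct numbers am I calling the barrier? What does each kind of energy do to it? From where is it counted?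

Convention for these notes: the level is ωB97M-V/def2-TZVP//B3LYP-D3(BJ)/def2-SVP in the gas phase and the energies are given in electronic energy, unless something else is named; a barrier is counted from the reactant at its lowest located minimum. For the bare electronic energy the calculation finds a barrier of 8.4 kcal/mol in electronic energy above the reactant at its lowest located minimum at ωB97M-V/def2-TZVP//B3LYP-D3(BJ)/def2-SVP in the gas phase.

Now go through the kinds of energy. Zero-point energy is the vibrational energy that a molecule retains in its vibrational ground state. Including that term, the saddle point stands at a barrier of 8.3 kcal/mol in electronic energy with zero-point energy above the reactant at its lowest located minimum at ωB97M-V/def2-TZVP//B3LYP-D3(BJ)/def2-SVP in the gas phase. Going from electronic energy to electronic energy with zero-point energy at B3LYP-D3(BJ)/def2-SVP in the gas phase moves the barrier, counted from the reactant at its lowest located minimum, by 0.1 kcal/mol, which counts as about the same. Moving on to enthalpy, the calculation has a barrier of 7.8 kcal/mol in enthalpy above the reactant at its lowest located minimum at ωB97M-V/def2-TZVP//B3LYP-D3(BJ)/def2-SVP in the gas phase. Free energy comes next, with a barrier of 9.1 kcal/mol in free energy (harmonic, 1 atm) above the reactant at its lowest located minimum at ωB97M-V/def2-TZVP//B3LYP-D3(BJ)/def2-SVP in the gas phase. Going from electronic energy to free energy (harmonic, 1 atm) at B3LYP-D3(BJ)/def2-SVP in the gas phase moves the barrier, counted from the reactant at its lowest located minimum, by 0.7 kcal/mol, which counts as about the same. The low modes get a separate look in a barrier of 8.9 kcal/mol in free energy (low modes after Grimme, 1 atm) above the reactant at its lowest located minimum at ωB97M-V/def2-TZVP//B3LYP-D3(BJ)/def2-SVP in the gas phase. Last comes the standard state, with a barrier of 9.1 kcal/mol in free energy (harmonic, 1 M) above the reactant at its lowest located minimum at ωB97M-V/def2-TZVP//B3LYP-D3(BJ)/def2-SVP in the gas phase. The same change with the low-mode treatment brings a barrier of 8.9 kcal/mol in free energy (low modes after Grimme, 1 M) above the reactant at its lowest located minimum at ωB97M-V/def2-TZVP//B3LYP-D3(BJ)/def2-SVP in the gas phase.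

Now the starting point of the count. This is one molecule, with no partners to separate, and everything so far ran from the reactant at its lowest located minimum. The minimum at the reactant end of the path is a starting point of its own. The calculation has a barrier of 7.3 kcal/mol in electronic energy above the minimum at the reactant end of the path at ωB97M-V/def2-TZVP//B3LYP-D3(BJ)/def2-SVP in the gas phase.

Where does the step lead? The step has a reaction energy in electronic energy between the minima at the two ends of the path at B3LYP-D3(BJ)/def2-SVP in the gas phase that comes to 5.2 kcal/mol. It shows a reaction energy in electronic energy between the minima at the two ends of the path at ωB97M-V/def2-TZVP//B3LYP-D3(BJ)/def2-SVP in the gas phase that comes to 4.3 kcal/mol.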